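The forecaster's opening thought on `C1CC1[C:6](COC/[CH:7]=[CH:3]/[CH:9]=[CH2:5])=[CH2:1]>>C1CC1[C@@:6]12COC[C@H:7]1[CH:3]=[CH:9][CH2:5][CH2:1]2` would be the pairing of the conjugated unit C7, C3, C9, C5 with the alkene C1-C6. The step drawn here, read from left to right, is an intramolecular Diels-Alder reaction.

Reading the drawing slowly, for later me. The chain starts at the terminal methylene C5 and runs through C9 and C3 to C7. From C7 it goes through a methylene, the ether oxygen and a second methylene to C6. C6 carries the cyclopropyl ring and is double-bonded to the terminal methylene C1. So the tether between C7 and C6 has three atoms. Two bonds form, C5-C1 and C7-C6. C9-C3 rises to a double bond, while C5-C9, C3-C7 and C1-C6 each drop to a single bond. C6 ends up bonded to four carbons. The product is a six-membered carbocycle fused to a five-membered ring that holds the oxygen. The saddle point I care about here is the trans one.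

So what would someone with only these structures say? The forecaster reasoned that C7-C6 should be the longer forming bond at the transition state, since it joins the tethered diene end to the disubstituted carbon bearing the cyclopropyl group. It thought as well that the cyclopropyl group could help carry electron deficiency at C6. The forecaster expected C5-C1 to be the shorter one, since two terminal methylene carbons should be able to approach closely at little cost. The forecaster pictured both lengths as intermediate, and it concluded that the transition state should be central. For the barrier, the forecaster judged that neither partner had an activating group to help. It reasoned that the short tether, the trans fusion and the new quaternary centre should each add to the climb.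

Now the calculation, one item at a time, starting from the geometry. The path runs in one stage. Start with the methylene end of the new ring, where the optimised structure has a C5-C1 distance of 2.24 Å at the transition state. The forecast of 2.18 Å for C5-C1 proved 0.06 Å too short, which counts as a hit. Across the ring, at the tether end, the calculation shows a C7-C6 distance of 2.24 Å. The forecast of 2.36 Å for C7-C6 proved 0.12 Å too long, which counts as a hit. Side by side, C5-C1 at the transition state, 2.24 Å, and C7-C6, 2.24 Å, are about the same. For scale, the closed ring has a C5-C1 distance of 1.56 Å at the product end of the path and a C7-C6 distance of 1.55 Å.

Next question: how far has the bonding come at the saddle point? For this, by bond order is meant the Wiberg bond order in the IAO basis, by charge the IAO charge, at B3LYP-D3(BJ)/def2-SVP. The two new bonds stand at C5-C1 with a bond order of 0.40 at the transition state and C7-C6 with a bond order of 0.31. Along the old diene the computed structure carries C9-C3 with a bond order of 1.38, C5-C9 with a bond order of 1.50 and C3-C7 with a bond order of 1.48. The old alkene bond comes in as C1-C6 with a bond order of 1.47. Now the progress of each new bond: C5-C1 has made 40% of its change in bond order, and C7-C6 has made 33% of its change in bond order. The two forming bonds have made 36% of their change in bond order on average. The blind forecast that the transition state would be central does not hold: this is an early transition state.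

Energies come last, once the geometry is settled in my head. The convention for these notes: energies are given in electronic energy at ωB97M-V/def2-TZVP//B3LYP-D3(BJ)/def2-SVP in the gas phase and a barrier is counted from the minimum at the reactant end of the path, unless something else is named. The step as a whole has a reaction energy that comes to -33.4 kcal/mol between the minima at the two ends of the path, in electronic energy at ωB97M-V/def2-TZVP//B3LYP-D3(BJ)/def2-SVP in the gas phase. Two continuum checks belong here, one for each of the two media I want on record. Going from the gas phase to the SMD (solvation model based on density) continuum model of acetonitrile at B3LYP-D3(BJ)/def2-SVP, in electronic energy, moves the barrier, counted from the reactant at its lowest located minimum, by 0.0 kcal/mol: the two values count as about the same. Going from the gas phase to the SMD (solvation model based on density) continuum model of toluene at B3LYP-D3(BJ)/def2-SVP, in electronic energy, moves the barrier, counted from the reactant at its lowest located minimum, by 0.3 kcal/mol: the two values count as about the same. That leaves the climb itself, the number all of this was heading for. Level after level on the same structures (the saddle point and the minima on both sides, from B3LYP-D3(BJ)/def2-SVP), the barrier in electronic energy above the minimum at the reactant end of the path in the gas phase reads 19.1 kcal/mol at B3LYP-D3(BJ)/def2-SVP, 20.5 kcal/mol at M06-2X/6-31G(d), 22.4 kcal/mol at M06-2X/def2-TZVP, 17.8 kcal/mol at PBE0-D3(BJ)/def2-TZVP and 23.4 kcal/mol at ωB97M-V/def2-TZVP. The blind forecast of 31.0 kcal/mol for the barrier in electronic energy above the minimum at the reactant end of the path at ωB97M-V/def2-TZVP//B3LYP-D3(BJ)/def2-SVP in the gas phase proved 7.6 kcal/mol too high.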